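`Br[C:3]#[N+:1][O-:2].CS/[CH:4]=[CH:9]/C`

Bromine sits on C3 of `Br[C:3]#[N+:1][O-:2]`, and C3 is joined to N1, which carries O2. In `CS/[CH:4]=[CH:9]/C`, a methylthio group sits on C4 and a methyl group on C9. The whole step as drawn is `Br[C:3]#[N+:1][O-:2].CS/[CH:4]=[CH:9]/C>>CS[C@@H:4]1[C:3](Br)=[N:1][O:2][C@H:9]1C`.

The step drawn here, read from left to right, is a 1,3-dipolar cycloaddition of a nitrile oxide to an alkene.

Reading across the arrow, two new bonds form, C3-C4 and O2-C9, and a five-membered ring closes in the product. C3-N1 drops to a double bond and C4-C9 drops to a single bond. The formal charges on N1 and O2 are gone on the right. Bromine stays on C3, the methylthio group stays on C4 and the methyl group stays on C9, and C4 and C9 are both drawn as stereocentres.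

The saddle point, where the reacting atoms form a ring of five atoms, and the minima on both sides were optimised at B3LYP-D3(BJ)/def2-SVP. Every other level is a single point on those geometries. How high is the barrier to this step? What does each of the other levels do to it, and by how much? What reaction energy goes with each level? One convention covers the energies from here on: the level is B3LYP-D3(BJ)/def2-SVP in the gas phase, the energies are given in electronic energy and a barrier is counted from the separated molecules, unless something else is named.

The first change in the calculation touches the basis set alone, and going from B3LYP-D3(BJ)/def2-SVP to B3LYP-D3(BJ)/6-31G(d)//B3LYP-D3(BJ)/def2-SVP, in electronic energy in the gas phase, lowers the barrier, counted from the separated molecules, by 2.6 kcal/mol. A second functional comes in next, with the basis set of the geometry's own level, and going from B3LYP-D3(BJ)/def2-SVP to PBE0-D3(BJ)/def2-SVP//B3LYP-D3(BJ)/def2-SVP, in electronic energy in the gas phase, raises the barrier, counted from the separated molecules, by 1.2 kcal/mol. That functional stays while the basis set changes, and going from B3LYP-D3(BJ)/def2-SVP to PBE0-D3(BJ)/def2-TZVP//B3LYP-D3(BJ)/def2-SVP, in electronic energy in the gas phase, raises the barrier, counted from the separated molecules, by 3.2 kcal/mol. A third functional arrives with that same basis set, and going from B3LYP-D3(BJ)/def2-SVP to ωB97M-V/def2-TZVP//B3LYP-D3(BJ)/def2-SVP, in electronic energy in the gas phase, raises the barrier, counted from the separated molecules, by 5.4 kcal/mol. The fourth functional goes back to the basis set of the geometry's own level, and going from B3LYP-D3(BJ)/def2-SVP to ωB97X-D/def2-SVP//B3LYP-D3(BJ)/def2-SVP, in electronic energy in the gas phase, raises the barrier, counted from the separated molecules, by 5.5 kcal/mol.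

For the climb to the saddle point itself, the barrier in electronic energy above the separated molecules in the gas phase, always with the saddle point and the minima on both sides as optimised at B3LYP-D3(BJ)/def2-SVP, comes to 6.6 kcal/mol at B3LYP-D3(BJ)/def2-SVP, 4.0 kcal/mol at B3LYP-D3(BJ)/6-31G(d), 7.8 kcal/mol at PBE0-D3(BJ)/def2-SVP, 9.8 kcal/mol at PBE0-D3(BJ)/def2-TZVP, 12.0 kcal/mol at ωB97M-V/def2-TZVP and 12.1 kcal/mol at ωB97X-D/def2-SVP.

Now the two ends of the drawn reaction: the separate starting molecules on one side, the ring product on the other. The calculation has a reaction energy of -51.6 kcal/mol between the separate, relaxed molecules of the two sides, in electronic energy at B3LYP-D3(BJ)/def2-SVP in the gas phase. The swap of basis set brings a reaction energy of -57.4 kcal/mol between the separate, relaxed molecules of the two sides, in electronic energy at B3LYP-D3(BJ)/6-31G(d)//B3LYP-D3(BJ)/def2-SVP in the gas phase. With the second functional comes a reaction energy of -57.3 kcal/mol between the separate, relaxed molecules of the two sides, in electronic energy at PBE0-D3(BJ)/def2-SVP//B3LYP-D3(BJ)/def2-SVP in the gas phase. Its change of basis set brings a reaction energy of -54.9 kcal/mol between the separate, relaxed molecules of the two sides, in electronic energy at PBE0-D3(BJ)/def2-TZVP//B3LYP-D3(BJ)/def2-SVP in the gas phase. The third functional gives a reaction energy of -58.5 kcal/mol between the separate, relaxed molecules of the two sides, in electronic energy at ωB97M-V/def2-TZVP//B3LYP-D3(BJ)/def2-SVP in the gas phase. The fourth closes the series with a reaction energy of -56.4 kcal/mol between the separate, relaxed molecules of the two sides, in electronic energy at ωB97X-D/def2-SVP//B3LYP-D3(BJ)/def2-SVP in the gas phase.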